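`C/[N:4]=[C:2](\C)[O:1][c:6]1cccc(C(=O)C(F)(F)F)c1>>C[N:4]([C:2](C)=[O:1])[c:6]1cccc(C(=O)C(F)(F)F)c1`

`COC(=O)c1ccc[c:6]([O:1]/[C:2](C)=[N:4]/C)c1>>COC(=O)c1ccc[c:6]([N:4](C)[C:2](C)=[O:1])c1`

Taken from left to right as drawn, the one reaction is a Chapman rearrangement and so is the other.

The trifluoroacetyl member and the methoxycarbonyl member share one reacting core, with the same labelled atoms O1, C2, N4 and C6 in each. On the left-hand side of each reaction stands a benzene ring whose carbon C6 carries O1. O1 is singly bonded to C2, and C2 is doubly bonded to N4; C2 bears a methyl group, and so does N4. On the right-hand side stands a tertiary amide: C6 carries N4, N4 is singly bonded to C2, and C2 is doubly bonded to O1.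

In both members, the right-hand side has the new bond C6-N4, which the left-hand side lacks, and C6-O1 is lost. O1-C2 rises to a double bond, and C2-N4 drops to a single bond.

The one group changed is the ring substituent: a trifluoroacetyl group in the trifluoroacetyl member, a methoxycarbonyl group in the methoxycarbonyl member. It sits on a ring carbon meta to C6, so one ring carbon lies between its point of attachment and C6. The group therefore stands on none of the atoms whose bonds change and next to none of them, but further off, at the same ring position on the left-hand side and on the right-hand side.

The same structures, those optimised at B3LYP-D3(BJ)/def2-SVP, are used at both levels; a difference of 1.0 kcal/mol or less is too close to call; above that, the lower reaction energy is the more negative or less positive one; right-hand side less left-hand side, taken between the reactant and the product, each at its lowest located minimum: that is either member's reaction energy; the reaction energies compared are electronic ones, for the gas phase.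

At B3LYP-D3(BJ)/def2-SVP the trifluoroacetyl member shows a reaction energy of -19.3 kcal/mol, the methoxycarbonyl member one of -20.6 kcal/mol; the two differ by 1.3 kcal/mol, with the methoxycarbonyl member the lower.

Taken at ωB97M-V/def2-TZVP, the reaction energy is -19.0 kcal/mol in the trifluoroacetyl member's case and -19.3 kcal/mol in the methoxycarbonyl member's; the two differ by 0.3 kcal/mol: too close to call.

The difference, the methoxycarbonyl member's reaction energy less the trifluoroacetyl member's, is what a formal exchange would cost or give: the methoxycarbonyl member's reaction forwards together with the trifluoroacetyl member's backwards.

The step from B3LYP-D3(BJ)/def2-SVP to ωB97M-V/def2-TZVP changes the reaction energy of the trifluoroacetyl member by +0.3 kcal/mol and that of the methoxycarbonyl member by +1.3 kcal/mol; the difference reads -1.3 kcal/mol at B3LYP-D3(BJ)/def2-SVP and -0.3 kcal/mol at ωB97M-V/def2-TZVP and so changes by 1.0 kcal/mol.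

For this class the count runs over 178 pairs, which draw on 132 reactions: a reaction energy shifts by 1.3 kcal/mol in the median, a difference by 0.5 kcal/mol (sizes only); eight in ten differences change by 0.9 kcal/mol at most; for the 67 pairs that can be ranked at B3LYP-D3(BJ)/def2-SVP, the ranking at ωB97M-V/def2-TZVP is the same in 48, reversed in none and too close to call in 19; this pair is part of that count.

For one more pair from the class, take the difference as it stands at B3LYP-D3(BJ)/def2-SVP and use that value at ωB97M-V/def2-TZVP: eight pairs out of ten stay within 0.9 kcal/mol; the lower member stays the lower in 48 of 67 pairs that can be ranked; one reaction energy alone shifts by 1.3 kcal/mol in the median, at least double the 0.5 kcal/mol of a difference; whether either level is right in itself, these counts do not say.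

In this pair the difference changes by 1.0 kcal/mol, outside the rule's 0.9 kcal/mol; at B3LYP-D3(BJ)/def2-SVP the lower reaction energy belongs to the methoxycarbonyl member; at ωB97M-V/def2-TZVP the call is too close.

How often such an estimate holds was counted on some computed cases of the class; for further cases it may hold less often.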